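Look at the left side of this step, `CC(C)(C)[S@:6](=O)[O:1][CH2:3][CH:2]=[C:4](C)C`, and you can read the groups straight off the drawing. S6 carries a tert-butyl group and a doubly bonded oxygen, and its third partner is O1. O1 is joined to C3, a methylene carbon, and C3 is joined to C2, a carbon with one hydrogen. C2 is double-bonded to C4, and C4 carries two methyl groups. Now the right side: `CC(C)(C)[S@@:6](=O)([C:4](C)(C)[CH:2]=[CH2:3])=[O:1]`. As drawn, from left to right, this step is a [2,3] rearrangement of an allyl sulfinate to an allyl sulfone.

What do you find on the right? S6 is a sulfone sulfur with four partners: the tert-butyl group, two doubly bonded oxygens and C4. Which bond is new? C4-S6 forms, so the carbon with the two methyl groups is now bonded to sulfur. Which bond is gone? C3-O1 breaks, and C3 becomes a methylene end. What happens to the bonds between those atoms? C4-C2 drops to a single bond, and C2-C3 rises to a double bond. And O1? O1-S6 rises to a double bond, and S6 is the one partner of O1 on the right.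

The geometries come from B3LYP-D3(BJ)/def2-SVP and stay the same at both levels; by reaction energy is meant the difference between the reactant and the product, each at its lowest located minimum; the comparison is of electronic energies in the gas phase.

This step's reaction energy reads 6.9 kcal/mol at B3LYP-D3(BJ)/def2-SVP and -5.8 kcal/mol at ωB97M-V/def2-TZVP: the reaction energy shifts by -12.7 kcal/mol; the reaction energy's sign turns between the two levels.

Within the class, over 97 counted steps, the same change of level shifts the reaction energy by -14.6 kcal/mol in the median, by -15.5 kcal/mol to -13.5 kcal/mol in eight of ten; among those counted, this step lies over that span.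

As to a further step of the class, the class's rule gives that step's reaction energy at ωB97M-V/def2-TZVP as the one at B3LYP-D3(BJ)/def2-SVP less 14.6 kcal/mol, usually to within 1.1 kcal/mol, that span's farthest reach from its median; that margin is on the change of level alone.

Worked on this step, 6.9 kcal/mol less 14.6 kcal/mol makes -7.7 kcal/mol, against -5.8 kcal/mol at ωB97M-V/def2-TZVP; the difference, 1.9 kcal/mol, is outside the margin.

How often such an estimate holds was counted on some computed cases of the class; for further cases it may hold less often.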